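`CO[CH:1]=[C:5]=O.CC(C)(C)OC[CH:2]=[O:6]>>CO[C@H:1]1[C:5](=O)[O:6][C@H:2]1COC(C)(C)C`

`CO[CH:1]=[C:5]=O.COC(=O)OC[CH:2]=[O:6]>>COC(=O)OC[C@@H:2]1[C@H:1](OC)[C:5](=O)[O:6]1`

Each of the two reactions drawn here, read from left to right, is a [2+2] cycloaddition of a ketene with a carbonyl compound to a beta-lactone.

Single change between the two: the group on the aldehyde's methylene carbon. The tert-butoxy member has a tert-butoxy group there, an oxygen carrying a tert-butyl. The methoxycarbonyloxy member has a methoxycarbonyloxy group, an oxygen carrying a carbonyl carbon that bears a methoxy group. This methylene is bonded to C2, so the changed group stands on the atom next to a reacting atom, with the methylene between it and C2.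

The ketene is methoxyketene in both. C1 carries the methoxy group and a hydrogen and is double-bonded to C5, and C5 is double-bonded to its own oxygen. In the aldehyde, C2 is the carbonyl carbon and O6 the carbonyl oxygen.

Two bonds form in both reactions: C1-C2 and C5-O6. C1-C5 drops to a single bond, and so does C2-O6. Each product is a beta-lactone with a four-membered ring. Going round it: C1, C2, O6, C5. C5 is now the lactone carbonyl carbon, still with its own oxygen, and O6 is the ring oxygen. C1 still bears the methoxy group, and C2 bears the methylene with the changed group.

At 1.0 kcal/mol or less a gap counts as too close to call; each structure is the one optimised in the gas phase, with the solvent model added by a single-point calculation; all barriers here are electronic energies from one level, B3LYP-D3(BJ)/def2-SVP; the two barriers have the same kind of zero: the separated molecules.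

For the tert-butoxy member the barrier in the gas phase is 6.5 kcal/mol, for the methoxycarbonyloxy member it is 6.7 kcal/mol: 0.2 kcal/mol apart, and so too close to call.

In a conductor-like polarizable continuum model of acetonitrile one finds a barrier of 7.8 kcal/mol for the tert-butoxy member and of 10.0 kcal/mol for the methoxycarbonyloxy member; between the two lies a gap of 2.2 kcal/mol, the tert-butoxy member being the lower.

From the gas phase to the conductor-like model of acetonitrile the tert-butoxy member's barrier moves by +1.3 kcal/mol and the methoxycarbonyloxy member's by +3.3 kcal/mol; the gap between the two, counted as the methoxycarbonyloxy member's barrier less the tert-butoxy member's, changes from +0.2 kcal/mol to +2.2 kcal/mol, by 2.0 kcal/mol.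

Over 455 counted pairs, made of 355 reactions of this class, a gap moves by 0.7 kcal/mol in the median where a barrier moves by 0.9 kcal/mol (sizes alone), and by 1.5 kcal/mol or less in eight pairs of ten; among the 332 pairs with a called gap in the gas phase the order is the same in the conductor-like model of acetonitrile for 306, the other way round for 5 and too close to call for 21; this pair is among those counted.

If a further pair of this class is in question, the estimate of the gap in the conductor-like model of acetonitrile is the gap in the gas phase, to within 1.5 kcal/mol in eight cases of ten; the barriers themselves move somewhat further: 0.9 kcal/mol in the median against 0.7 kcal/mol, less than twice as far; these numbers are on the change of medium alone, not on how true the continuum model is.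

With 2.0 kcal/mol, the move of this pair's gap lies beyond the allowance of 1.5 kcal/mol; and an order that cannot be called in the gas phase is called in the conductor-like model of acetonitrile: the lower barrier is the tert-butoxy member's.

How often such an estimate holds was counted on some computed cases of the class; for further cases it may hold less often.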